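`FC(F)C[C@:2]1([Cl:4])[N:1]=[N:9]1>>FC(F)C[C:2][Cl:4].[N:1]#[N:9]`

`FC(F)(F)OC[C@@:2]1([Cl:4])[N:1]=[N:9]1>>FC(F)(F)OC[C:2][Cl:4].[N:1]#[N:9]`

Read from left to right, both reactions drawn here are of one class: each is a loss of dinitrogen from a diazirine to a carbene.

In the difluoromethyl member and the trifluoromethoxy member alike, the reacting core is a three-membered ring of C2, N1 and N9, with N1 and N9 joined by a double bond and with chlorine atom Cl4 and a methylene carbon on C2. In each reaction the C2-N1 and C2-N9 bonds break, and no bond forms between atoms that were apart. The ring opens, and the N1-N9 double bond becomes the triple bond of dinitrogen, which is one of the two products. The other product is the carbene: C2 now has two bonds, one to Cl4 and one to the methylene carbon. The one group that is changed stands on this methylene carbon. In the difluoromethyl member it is a difluoromethyl group, whose carbon holds two fluorine atoms and one hydrogen. In the trifluoromethoxy member it is a trifluoromethoxy group, bonded to the methylene carbon through its oxygen, with three fluorine atoms on the carbon beyond. In each member the methylene carbon stands between the group and C2, so the group lies further off than the atoms next to the reacting carbon, and its own bonds stay as drawn.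

At 1.0 kcal/mol or less a gap counts as too close to call; the level and the medium stay the same throughout: B3LYP-D3(BJ)/def2-SVP, in the gas phase; both kinds of energy are computed on one set of geometries, optimised at B3LYP-D3(BJ)/def2-SVP, with the harmonic frequencies from there; either member's barrier starts from the reactant at its lowest located minimum; the zero-point-corrected energy is the electronic energy plus the zero-point energy of the harmonic vibrations.

The difluoromethyl member comes to a barrier of 34.7 kcal/mol in electronic energy, the trifluoromethoxy member to one of 31.8 kcal/mol; between the two lies a gap of 2.9 kcal/mol, the trifluoromethoxy member being the lower.

The barriers in the zero-point-corrected energy are 32.4 kcal/mol for the difluoromethyl member and 29.5 kcal/mol for the trifluoromethoxy member: the trifluoromethoxy member has the lower barrier, by 2.9 kcal/mol.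

With the change of the kind of energy the difluoromethyl member's barrier moves by -2.3 kcal/mol and the trifluoromethoxy member's by -2.3 kcal/mol; the gap, the trifluoromethoxy member's barrier less the difluoromethyl member's, stays at -2.9 kcal/mol: unchanged to the tenth.

With 102 pairs of 78 reactions of this class counted, a gap moves by 0.1 kcal/mol in the median where a barrier moves by 2.3 kcal/mol (sizes alone), and by 0.2 kcal/mol or less in eight pairs of ten; among the 60 pairs with a called gap in electronic energy the order is the same in the zero-point-corrected energy for 58, the other way round for none and too close to call for 2; this pair is among those counted.

Where a further pair of the class comes in, carry the gap over from electronic energy to the zero-point-corrected energy unchanged and allow 0.2 kcal/mol, which covers eight cases of ten; a barrier by itself moves by 2.3 kcal/mol in the median, at least twice as far as a gap (0.1 kcal/mol); how true the harmonic treatment is lies outside these numbers.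

The gap of this pair moves by 0.0 kcal/mol, which lies within the 0.2 kcal/mol that covers eight cases of ten; the pair's order holds: the trifluoromethoxy member has the lower barrier in electronic energy and in the zero-point-corrected energy.

How often such an estimate holds was counted on some computed cases of the class; for further cases it may hold less often.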